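Exam question: follow this reaction along its path from the reactant end to the product end, and state where its transition state lies and how high its barrier is.

The reaction as drawn is `CCC(=O)[N-:4][N+:9](C)=[CH2:2].c1csc([C:6]#[CH:3])c1>>CCC(=O)[N:4]1[N:9](C)[CH2:2][C:6](c2cccs2)=[CH:3]1`. The step drawn here, read from left to right, is a 1,3-dipolar cycloaddition of an azomethine imine to an alkyne.

At the reactant end stand two separate molecules. The first, `CCC(=O)[N-:4][N+:9](C)=[CH2:2]`, carries the formal negative charge on N4 and the formal positive charge on N9. N4 also bears the propanoyl group, N9 bears a methyl group, and N9 is double-bonded to the methylene carbon C2. The second, `c1csc([C:6]#[CH:3])c1`, is a terminal alkyne: C6 bears the thienyl group, C3 bears the hydrogen, and C6-C3 is a triple bond. The two molecules share no bond at this end.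

By bond order is meant the Wiberg bond order in the IAO basis, by charge the IAO charge.

Now read the product, `CCC(=O)[N:4]1[N:9](C)[CH2:2][C:6](c2cccs2)=[CH:3]1`, against these two structures. Two bonds form, C2-C6 and N4-C3. Each of them joins one end of the three-atom unit C2, N9, N4 to one end of the alkyne unit C6, C3. C2-N9 drops to a single bond, and C6-C3 drops to a double bond. The product holds a five-membered ring with two nitrogen atoms side by side, and both formal charges are gone. The thienyl group stays on C6, the hydrogen on C3 and the propanoyl group on N4.

What follows is electronic energy at B3LYP-D3(BJ)/def2-SVP in the gas phase wherever nothing else is named, with each barrier counted from the complex of the two partners.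

The atoms to look at are C2 with C6, and N4 with C3. In the calculation, at 3% of the stretch of the path in which the bonds change the electronic energy at B3LYP-D3(BJ)/def2-SVP in the gas phase is 6.5 kcal/mol above the complex of the two partners, with C2-C6 at 2.86 Å (bond order 0.05), N4-C3 at 2.54 Å (0.08).

Where does the transition state lie? The transition state lies at 39% of the stretch of the path in which the bonds change.

How high is the barrier? The calculation gives a barrier of 11.0 kcal/mol in electronic energy above the complex of the two partners at B3LYP-D3(BJ)/def2-SVP in the gas phase. Beside it stands a barrier of 14.3 kcal/mol in electronic energy above the complex of the two partners at ωB97M-V/def2-TZVP//B3LYP-D3(BJ)/def2-SVP in the gas phase.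

How far have the bond changes come at the transition state? Judged by how far the bond changes have come at the transition state, 25% on average (under 40% early, over 60% late), the transition state is early; the per cent of the stretch says where it lies on the way, which is another measure.

The path runs in one stage.

Past the transition state, the atoms to read are again C2, C6, N4 and C3. At 76% of the stretch of the path in which the bonds change the electronic energy at B3LYP-D3(BJ)/def2-SVP in the gas phase is 13.4 kcal/mol below the complex of the two partners, with C2-C6 at 1.82 Å (bond order 0.80), N4-C3 at 1.78 Å (0.80).

In the calculation, at 76% of that stretch the path is not yet at its end: the energy there lies 46.0 kcal/mol above the minimum at the product end of the path. The step has a reaction energy of -59.4 kcal/mol in electronic energy between the minima at the two ends of the path at B3LYP-D3(BJ)/def2-SVP in the gas phase.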